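Look at the step as drawn, `O=[c:4]1[o:3][n:2][c:6]([CH2:7]CC(F)(F)F)[o:9]1>>O=[C:4]=[O:3].FC(F)(F)C[CH2:7][N:2]=[C:6]=[O:9]`, and name the bonds to be made and broken: C7-N2 forms, while C7-C6, N2-O3 and C4-O9 break. As drawn, from left to right, this step is a loss of carbon dioxide from a dioxazolone to an isocyanate (the Lossen type). What stands on the left? You have one molecule, `O=[c:4]1[o:3][n:2][c:6]([CH2:7]CC(F)(F)F)[o:9]1`, a five-membered ring of two carbons, two oxygens and one nitrogen. Walk round it: C4, O3, N2, C6, O9, and back to C4. And on the right? You have two molecules, carbon dioxide, `O=[C:4]=[O:3]`, and the isocyanate `[O:9]=[C:6]=[N:2][CH2:7]CC(F)(F)F`. Which atoms of the ring end up in which molecule? C4 and O3 belong to the carbon dioxide, and its second oxygen is the carbonyl oxygen that C4 carries outside the ring in the reactant. O3-C4 rises to a double bond. N2, C6 and O9 belong to the isocyanate, and C6-O9 rises to a double bond there. What sits at C7? It is a methylene end, the head of a chain that runs through a second methylene to the trifluoromethyl group. In the reactant this chain stands on C6, in the isocyanate on N2. Neither side carries a formal charge. Both reaction energies are taken between the separate, relaxed molecules of the two sides, the reactant side's energy being taken off the product side's; throughout this class one molecule becomes two; the level is B3LYP-D3(BJ)/def2-SVP in the gas phase, for geometries and harmonic frequencies too. A correction of -2.5 kcal/mol leads from this step's reaction energy of -39.4 kcal/mol in electronic energy to -41.9 kcal/mol with zero-point energy. Every vibration keeps some energy even at absolute zero, its zero-point energy; one molecule ends as two, so some vibrations have turned into free motion, and the product side holds less zero-point energy. For the 8,144 computed steps of whatever class in which one molecule becomes two, the largest with 24 non-hydrogen atoms, -3.8 kcal/mol is the median correction, and from -5.0 kcal/mol to -2.4 kcal/mol lie four in five; for any such step of a class not counted here: take 3.8 kcal/mol off its electronic reaction energy; margin 1.4 kcal/mol. Within the class, over 256 counted steps, the correction has its median at -2.6 kcal/mol; -2.8 kcal/mol to -2.5 kcal/mol holds four of five; this step's own correction lies at the upper end of that range. With the class known, take 2.6 kcal/mol off a further step's electronic reaction energy to get the one with zero-point energy, with a margin of 0.2 kcal/mol, that range's farthest reach from its median; both margins are on the correction between the two kinds of energy, neither on the level's own error. For this step the count of molecules alone leads to -43.2 kcal/mol, the calculation to -41.9 kcal/mol: a gap of 1.3 kcal/mol, inside the count's margin of 1.4 kcal/mol. The class's rule on this step: -39.4 kcal/mol less 2.6 kcal/mol gives -42.0 kcal/mol, 0.1 kcal/mol from the computed -41.9 kcal/mol, inside the class's margin of 0.2 kcal/mol; the nearer estimate is the class's.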